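Let us put the step on the board exactly as drawn and take our time over it: `[CH2:1]=[O+:3][O-:7].COc1cccc([CH:5]=[CH2:6])c1>>COc1cccc([C@@H:5]2[O:7][O:3][CH2:1][CH2:6]2)c1`. At first sight the forecaster reasoned that the carbonyl oxide should be a strongly polarized dipole, with its carbon C1 electron poor and its terminal oxygen O7 electron rich.

As drawn, from left to right, this step is a 1,3-dipolar cycloaddition of a carbonyl oxide to an alkene. Partner A is `[CH2:1]=[O+:3][O-:7]`, which bears C1, O3 and O7, and partner B is `[CH2:6]=[CH:5]c1cccc(OC)c1`, which bears C5 and C6. We can read the rest off the drawing. C5 carries the aryl ring with its methoxy group, and C6 is the methylene end of the alkene. Two bonds form, C1-C6 and O7-C5. The product shows a five-membered ring with two oxygens side by side.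

The forecaster argued that C6 should be electron rich and should push electron density toward C1. The forecaster thought that C5 would stay loosely held, and that any positive character there would spread over the aromatic ring. The methoxy group was thought to support that spreading, probably mistakenly, since from its meta position it cannot share the charge by resonance. The O7-C5 distance should then lag behind C1-C6 at the transition state. The forecaster guessed a length for each forming bond, with C1-C6 expected to be the shorter and both still long. The forecaster judged the dipole highly reactive and the alkene activated and conjugated. It concluded that the barrier above the separated molecules should be very small. It concluded as well that the transition state should be early.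

That is the reasoning on the board, and now we turn to the calculation. How far apart do the reacting atoms stand at the saddle point? We take the carbon-carbon pair to begin with. The optimised structure has C1-C6 measuring 2.45 Å at the transition state. The forecast of 2.15 Å for C1-C6 is 0.30 Å shorter than the calculated value. The path ends with C1-C6 measuring 1.54 Å at the product end of the path.

Now the oxygen-carbon pair, on the side of the aryl ring. In the optimised structure we find O7-C5 measuring 2.60 Å at the transition state. The forecast of 2.45 Å for O7-C5 is 0.15 Å shorter than the calculated value and counts as a hit. The path ends there with O7-C5 measuring 1.43 Å at the product end of the path.

We leave the geometry for a moment and ask what it costs to reach this point. The level is M06-2X/def2-TZVP//B3LYP-D3(BJ)/def2-SVP in the gas phase and the energies are given in enthalpy, unless something else is named; a barrier is counted from the separated molecules. How much goes into reshaping the partners? The calculation gives 2.5 kcal/mol of electronic energy to distort partner A into its transition-state shape at B3LYP-D3(BJ)/def2-SVP in the gas phase. On the board beside it goes 1.5 kcal/mol of electronic energy to distort partner B into its transition-state shape at B3LYP-D3(BJ)/def2-SVP in the gas phase. Against this bill we write an electronic interaction energy of -11.9 kcal/mol between the two distorted partners at the transition state at B3LYP-D3(BJ)/def2-SVP in the gas phase. The step as a whole carries a -66.6 kcal/mol reaction energy in enthalpy between the separate, relaxed molecules of the two sides at M06-2X/def2-TZVP//B3LYP-D3(BJ)/def2-SVP in the gas phase.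

How high is the saddle point, then? For the climb we write down a barrier in enthalpy above the complex of the two partners at M06-2X/def2-TZVP//B3LYP-D3(BJ)/def2-SVP in the gas phase that comes to 2.5 kcal/mol. The same saddle point also has a barrier in enthalpy above the separated molecules at M06-2X/def2-TZVP//B3LYP-D3(BJ)/def2-SVP in the gas phase that comes to -4.2 kcal/mol. The blind forecast of 4.0 kcal/mol for the barrier in enthalpy above the separated molecules at M06-2X/def2-TZVP//B3LYP-D3(BJ)/def2-SVP in the gas phase lies 8.2 kcal/mol over the calculated value. The separated molecules first bind to a complex that lies 6.7 kcal/mol below them; the saddle point lies above that complex and below the separated molecules: hence the minus sign.

Let us go back to the bonds and look at the electrons at that saddle point. To go beyond lengths we need a common scale, and here the bond orders are of Wiberg's kind, in the IAO basis and the charges are IAO charges, at B3LYP-D3(BJ)/def2-SVP. The two new bonds stand at a bond order of 0.20 for C1-C6 at the transition state and a bond order of 0.12 for O7-C5. Inside the partners we write a bond order of 1.45 for C1-O3 and a bond order of 1.71 for C6-C5. Between the partners, partner A has taken up 0.08 e of charge at the transition state, and partner B has given up 0.08 e of charge at the transition state.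

We can also set each new bond against its end point. C1-C6 has covered 19% of the way to its product bond order at the transition state, and O7-C5 has covered 12% of the way to its product bond order. On average the two forming bonds stand at 16% of their change in bond order, and the calculation adds a synchronicity of 0.79 at the transition state. The blind forecast that the transition state would be early holds: this is an early transition state.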